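`c1n[cH:7][cH:2][cH:1][cH:8]1`

Let us start with the bonds. C1-H1 breaks and C2-H1 forms: the hydrogen on C1 moves over to the neighbouring ring carbon C2. That is the whole step as drawn, a shift of one hydrogen between two adjacent atoms of the six-membered ring.

We write the starting material as `c1n[cH:7][cH:2][cH:1][cH:8]1`. C1 carries H1 and has C2 on one side and C8 on the other; C2 in turn is joined to C7, and C7 is bonded to the ring nitrogen. We write the product as `C1=[N+]=[CH:7][CH2:2][C-:1]=[CH:8]1`. Now C2 holds two hydrogens, its own and the former H1, while C1 holds none and bears a formal negative charge. The nitrogen bears a formal positive charge and is drawn with a double bond on each side.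

At the saddle point the reacting atoms C1, C2 and H1 form a ring of three atoms, with the hydrogen bridging the two carbons it travels between.

The saddle point and the minima on both sides were optimised at B3LYP-D3(BJ)/def2-SVP, and every other level is a single point on those geometries. Here is what we want to know. How high is the climb for this hydrogen shift? And how much does the number move when we keep the geometries and change the level?

Before any energy goes on the board, we fix the convention: barriers are counted from the minimum at the reactant end of the path; unless something else is named they are given in electronic energy, in the gas phase, at B3LYP-D3(BJ)/def2-SVP.

We take the shifts before the barriers themselves, starting with the level closest in name to the geometry's own. Set against B3LYP-D3(BJ)/def2-SVP, B3LYP/def2-SVP//B3LYP-D3(BJ)/def2-SVP moves the barrier, counted from the minimum at the reactant end of the path, by 0.1 kcal/mol, which counts as about the same, both in electronic energy in the gas phase.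

Next we change functional and basis set in one go. Set against B3LYP-D3(BJ)/def2-SVP, M06-2X/def2-TZVP//B3LYP-D3(BJ)/def2-SVP moves the barrier, counted from the minimum at the reactant end of the path, by 0.2 kcal/mol, which counts as about the same, both in electronic energy in the gas phase.

The third level keeps that basis set. Set against B3LYP-D3(BJ)/def2-SVP, ωB97M-V/def2-TZVP//B3LYP-D3(BJ)/def2-SVP lowers the barrier, counted from the minimum at the reactant end of the path, by 2.1 kcal/mol, both in electronic energy in the gas phase.

Now the barriers, in the same order of levels. According to the calculation, the barrier in electronic energy above the minimum at the reactant end of the path in the gas phase, always with the saddle point and the minima on both sides as optimised at B3LYP-D3(BJ)/def2-SVP, comes to 96.9 kcal/mol at B3LYP-D3(BJ)/def2-SVP, 96.8 kcal/mol at B3LYP/def2-SVP, 96.8 kcal/mol at M06-2X/def2-TZVP and 94.8 kcal/mol at ωB97M-V/def2-TZVP.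

What about the other end of the path, where C1 has given up its hydrogen? At the geometry's own level the calculation gives an 86.1 kcal/mol reaction energy in electronic energy between the minima at the two ends of the path at B3LYP-D3(BJ)/def2-SVP in the gas phase.

The second level in our order gives an 86.0 kcal/mol reaction energy in electronic energy between the minima at the two ends of the path at B3LYP/def2-SVP//B3LYP-D3(BJ)/def2-SVP in the gas phase.

For the third level we write down an 89.1 kcal/mol reaction energy in electronic energy between the minima at the two ends of the path at M06-2X/def2-TZVP//B3LYP-D3(BJ)/def2-SVP in the gas phase.

The calculation closes the row with an 88.4 kcal/mol reaction energy in electronic energy between the minima at the two ends of the path at ωB97M-V/def2-TZVP//B3LYP-D3(BJ)/def2-SVP in the gas phase.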